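`COC[C@@:8]1(C)[C:9](=O)[CH:6]=[C:1]1C`

What does exchanging the methoxymethyl group on C8 in the ring opening `COC[C@@:8]1(C)[C:9](=O)[CH:6]=[C:1]1C>>COC/[C:8](C)=[C:1](\C)[CH:6]=[C:9]=O` for the 2-furyl group, as in `C[C:1]1=[CH:6][C:9](=O)[C@@:8]1(C)c1ccco1>>C/[C:1]([CH:6]=[C:9]=O)=[C:8](/C)c1ccco1`, do to the barrier and to the transition state?

Both reactions start from a four-membered ring that carries a ketone carbonyl, a ring double bond and two methyl groups, and that ring opens in both. C9-C8 breaks: this is the bond between the carbonyl carbon and the ring carbon that bears the varied group. C9-C6 rises to a double bond, C1-C8 rises to a double bond, and C6-C1 drops to a single bond. The one change is the substituent that stands on C8 beside its methyl group. C8 is an atom that loses a bond, so the change sits directly on a reacting atom.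

Three questions follow. How high is the barrier in each member? How long is C9-C8 at the transition state, and how far has that bond come? Where does each step end?

The setting, unless another is named: electronic energy, ωB97M-V/def2-TZVP//B3LYP-D3(BJ)/def2-SVP, the gas phase, with a barrier measured from the minimum at the reactant end of the path. In the calculation, from the methoxymethyl member to the 2-furyl member the barrier in electronic energy above the minimum at the reactant end of the path at ωB97M-V/def2-TZVP//B3LYP-D3(BJ)/def2-SVP in the gas phase goes down by 3.7 kcal/mol, from 31.8 kcal/mol to 28.1 kcal/mol.

The bond to look at next is C9-C8, the one that ends on the atom carrying the group. By bond order is meant the Wiberg bond order in the IAO basis, at B3LYP-D3(BJ)/def2-SVP. Looking at both saddle points, the two members are about the same in the C9-C8 distance and the share of its change in bond order that C9-C8 has made, all at the transition state. As for the position of the saddle point on the path, the transition state is late in both members.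

The open-chain products are `COC/C(C)=C(\C)C=C=O` and `C/C(C=C=O)=C(/C)c1ccco1`. For these ends of the path, the reaction energy in electronic energy between the minima at the two ends of the path at ωB97M-V/def2-TZVP//B3LYP-D3(BJ)/def2-SVP in the gas phase for the 2-furyl member, 3.1 kcal/mol, is lower than that for the methoxymethyl member, 5.1 kcal/mol.

For comparison, the methoxymethyl member has a barrier for the methoxymethyl member of 27.9 kcal/mol in electronic energy above the minimum at the reactant end of the path at B3LYP-D3(BJ)/def2-SVP in the gas phase, and the 2-furyl member has a barrier for the 2-furyl member of 22.7 kcal/mol in electronic energy above the minimum at the reactant end of the path at B3LYP-D3(BJ)/def2-SVP in the gas phase.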